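The forecaster could see the structures, the bonds that change, the level and the medium, and it could see no number of the calculation. The reaction as drawn is `O=c1o[cH:8][cH:4][cH:3][cH:2]1.C[C:6](C)=[CH:7]Cl>>C[C:6]1(C)[C@H:2]2C(=O)O[C@H:8]([CH:4]=[CH:3]2)[C@@H:7]1Cl`.

The step drawn here, read from left to right, is a Diels-Alder reaction of a 2-pyrone with an alkene.

Partner A is `O=c1[cH:2][cH:3][cH:4][cH:8]o1`, which bears C2, C3, C4 and C8, and partner B is `C[C:6](C)=[CH:7]Cl`, which bears C6 and C7. Partner A is a six-membered lactone ring. In it, C8 stands next to the ring oxygen and C2 next to the carbonyl carbon. In partner B, C6 carries two methyl groups, and C7 carries a chlorine and one hydrogen. Two bonds form, C2-C6 and C8-C7. C2-C3, C4-C8 and C6-C7 drop to single bonds, while C3-C4 rises to a double bond. In the product, C2 and C8 are joined by three bridges: the carbonyl carbon with the ring oxygen, C3 with C4, and C6 with C7.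

What would somebody make of this with no calculation at hand? The forecaster reasoned that the two methyl groups on C6 would make that end costly to approach. It judged C7 the more open and more nucleophilic end of the alkene. The forecaster thought that C8 next to the ring oxygen would be the most electrophilic end of the ring. It concluded that C8-C7 would be the shorter contact at the transition state and C2-C6 the longer one.

The forecaster argued that the ring would have to give up its delocalised stabilisation. It reasoned that the alkene would get no help from an electron-withdrawing group and that the methyl-bearing C6 would add to the cost. It expected the lactone to lower the ring's frontier orbitals and to offer some relief. The forecaster inferred a figure for the barrier above the complex of the two partners from these opposing pulls. The forecaster pictured the ring as partly out of conjugation yet short of the finished bicyclic frame, and it expected a central transition state.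

How long are the two new contacts? The transition state, a saddle point with a single imaginary frequency of 527i cm-1, has C2-C6 measuring 2.38 Å at the transition state. The forecast of 2.45 Å for C2-C6 is 0.07 Å longer than the calculated value and counts as a hit. At the other end of the ring, the optimised structure has C8-C7 measuring 2.08 Å. The forecast of 2.15 Å for C8-C7 is 0.07 Å longer than the calculated value and counts as a hit.

How far have the bonds come at that point? The bond orders are of Wiberg's kind, in the IAO basis and the charges are IAO charges, at B3LYP-D3(BJ)/def2-SVP. The calculation assigns the new contacts C2-C6 with a bond order of 0.31 at the transition state and C8-C7 with a bond order of 0.45. Inside the ring stand C3-C4 with a bond order of 1.49, C2-C3 with a bond order of 1.38 and C4-C8 with a bond order of 1.30. The alkene contributes C6-C7 with a bond order of 1.39. C2-C6 has made 33% of its change in bond order, and C8-C7 has made 46% of its change in bond order. The two forming bonds have made 40% of their change in bond order on average. Along the path the bonds change in one stage. The blind forecast that the transition state would be central does not hold: this is an early transition state.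

Where does the charge go? The isolated partners supply the frontier orbitals, with the HOMO of partner A at -6.7 eV at B3LYP-D3(BJ)/def2-SVP and the LUMO of partner A at -1.9 eV at B3LYP-D3(BJ)/def2-SVP. Beside them stand the HOMO of partner B at -6.5 eV at B3LYP-D3(BJ)/def2-SVP and the LUMO of partner B at 0.2 eV at B3LYP-D3(BJ)/def2-SVP. The gap from the HOMO of partner B to the LUMO of partner A at B3LYP-D3(BJ)/def2-SVP, 4.6 eV, is smaller than the gap from the HOMO of partner A to the LUMO of partner B at B3LYP-D3(BJ)/def2-SVP, 6.9 eV. Partner A has taken up 0.06 e of charge at the transition state, and partner B has given up 0.06 e of charge at the transition state.

What does the climb cost? What follows is electronic energy at PBE0-D3(BJ)/def2-SVP on geometries from B3LYP-D3(BJ)/def2-SVP in the gas phase wherever nothing else is named, with each barrier counted from the complex of the two partners. The saddle point asks for 22.8 kcal/mol of electronic energy to distort partner A into its transition-state shape at B3LYP-D3(BJ)/def2-SVP in the gas phase. Beside it stands 17.1 kcal/mol of electronic energy to distort partner B into its transition-state shape at B3LYP-D3(BJ)/def2-SVP in the gas phase. Against these two costs comes an electronic interaction energy of -21.3 kcal/mol between the two distorted partners at the transition state at B3LYP-D3(BJ)/def2-SVP in the gas phase. As a check on the medium, going from the gas phase to the SMD (solvation model based on density) continuum model of acetonitrile at B3LYP-D3(BJ)/def2-SVP, in electronic energy, moves the barrier, counted from the separated molecules, by 0.4 kcal/mol, which counts as about the same. The second check gives a like answer: going from the gas phase to the SMD (solvation model based on density) continuum model of toluene at B3LYP-D3(BJ)/def2-SVP, in electronic energy, moves the barrier, counted from the separated molecules, by 0.7 kcal/mol, which counts as about the same. The step as a whole comes with a reaction energy of -22.5 kcal/mol in electronic energy between the minima at the two ends of the path at PBE0-D3(BJ)/def2-SVP//B3LYP-D3(BJ)/def2-SVP in the gas phase.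

How high is the barrier, then? The barrier in electronic energy above the complex of the two partners in the gas phase, always with the saddle point and the minima on both sides as optimised at B3LYP-D3(BJ)/def2-SVP, comes to 28.7 kcal/mol at B3LYP-D3(BJ)/def2-SVP, 28.5 kcal/mol at M06-2X/6-31G(d), 30.8 kcal/mol at M06-2X/def2-TZVP, 30.6 kcal/mol at ωB97M-V/def2-TZVP and 25.5 kcal/mol at PBE0-D3(BJ)/def2-SVP. The blind forecast of 27.0 kcal/mol for the barrier in electronic energy above the complex of the two partners at PBE0-D3(BJ)/def2-SVP//B3LYP-D3(BJ)/def2-SVP in the gas phase lies 1.5 kcal/mol over the calculated value and counts as a hit.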